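B: What does the saddle point of this step look like, and how high does it stand?

A: Take the structures as drawn: `C/[C:9]([CH3:2])=[CH:7]/[N-:1][N+:4]#[C:3]c1ccc(C(F)(F)F)cc1>>C[C:9](=[CH2:2])/[CH:7]=[N:1]\[N:4]=[CH:3]\c1ccc(C(F)(F)F)cc1`. As drawn, from left to right, this step is a [1,6] shift of hydrogen from a methyl group, cis to the dipole on the far carbon of the vinyl group, to the nitrile carbon of an N-vinyl nitrile imine, giving an azine. This shift is one of two rival steps of this nitrile imine, and this record does not show it to beat the other, ring closure to a 4H-pyrazole.

B: Which bonds have to change?

A: The methyl carbon C2 gives up H2, so H2-C2 breaks, and H2-C3 forms at the nitrile carbon. Between those two carbons runs the chain C9, C7, N1, N4. C2-C9 rises to a double bond, C7-N1 rises to a double bond, C9-C7 drops to a single bond, and N4-C3 drops from a triple to a double bond. The second methyl group stays on C9, and C3 carries the aryl ring with its trifluoromethyl group. In the reactant as drawn, N1 bears the formal minus charge and N4 the formal plus charge; the product as drawn has neither.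

B: So one hydrogen travels between two carbons. Where does it stand at the transition state, and what does the motion look like?

A: The calculation locates a transition state with a single imaginary frequency of 1287i cm-1. Of the stretching of the two forming and breaking bonds in the imaginary mode, H2-C2 makes up 51%. The reactant has H2-C2 at 1.11 Å at the reactant end of the path, and the product has H2-C3 at 1.10 Å at the product end of the path. The transition state has 1.38 Å for H2-C3 and 1.34 Å for H2-C2 at the transition state.

B: Which of the two bonds has come further, then?

A: By bond order is meant the Wiberg bond order in the IAO basis, by charge the IAO charge, at B3LYP-D3(BJ)/def2-SVP. At the transition state, H2-C2 and H2-C3 are about equally far along. In detail, H2-C3 has made 46% of its change in bond order at the transition state, and H2-C2 has made 47% of its change in bond order. The structure carries a synchronicity of 0.98 at the transition state. The saddle point is central, and the path has a single stage.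

B: And the heavy-atom chain between them?

A: Along it the transition state has a C2-C9 bond order of 1.27 at the transition state, a C7-N1 bond order of 1.32 and a C9-C7 bond order of 1.49. The nitrile end shows an N4-C3 bond order of 1.88.

B: Does H2 travel with a change of charge?

A: The calculation places 0.13 e on H2 at the reactant end of the path, and then 0.12 e on H2 at the transition state.

B: How high is that transition state, and where does the step end?

A: What follows is free energy (harmonic, 1 atm) at ωB97M-V/def2-TZVP on geometries from B3LYP-D3(BJ)/def2-SVP in the gas phase, with each barrier counted from the reactant at its lowest located minimum, wherever nothing else is named. The step has a barrier that comes to 26.3 kcal/mol in free energy (harmonic, 1 atm) above the reactant at its lowest located minimum at ωB97M-V/def2-TZVP//B3LYP-D3(BJ)/def2-SVP in the gas phase. It closes with a -25.3 kcal/mol reaction energy in free energy (harmonic, 1 atm) between the reactant and the product, each at its lowest located minimum at ωB97M-V/def2-TZVP//B3LYP-D3(BJ)/def2-SVP in the gas phase.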